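The question is which bonds change in `N#CC[C@@H:2]1[C:7](=O)[CH:8]=[C:9]1Cl>>N#CC/[CH:2]=[C:9](/Cl)[CH:8]=[C:7]=O` and how high the barrier of this step is.

One bond has to break, C7-C2, and none has to form. C7-C8 rises to a double bond, C9-C2 rises to a double bond, and C8-C9 drops to a single bond.

The reactant `N#CC[C@@H:2]1[C:7](=O)[CH:8]=[C:9]1Cl` is a cyclobutenone, a four-membered carbon ring with the atoms in the order C2, C7, C8, C9. C7 is the carbonyl carbon, C8 bears one hydrogen, and C9 bears the chlorine, with the ring double bond between C8 and C9. C2 is the one saturated ring carbon: it bears one hydrogen and the cyanomethyl group, and as drawn it is a stereocentre. The bond that breaks joins the saturated carbon to the carbonyl carbon.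

With curly arrows the step takes two pushes around the ring: the electron pair of C7-C2 moves into C9-C2, and the second pair of the ring double bond moves into C7-C8. C7 keeps its double bond to oxygen and so ends with two double bonds, one to oxygen and one to C8, which makes the product a ketene.

The product `N#CC/[CH:2]=[C:9](/Cl)[CH:8]=[C:7]=O` is an open chain: the cyanomethyl group on C2, the double bond to C9, the chlorine on C9, then C8 with its hydrogen, then C7 and the oxygen. The ring is gone, and C2 is a stereocentre no more; the cyanomethyl group and the chlorine stand on opposite sides of the C9-C2 double bond as drawn. The cyano group, the carbon-chlorine bond and the carbon-oxygen double bond stay as drawn on both sides of the arrow. Reactant and product are isomers, so the step involves one molecule alone.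

What remains is the height of the barrier on the way from the ring to the chain.

No structure was relaxed in a solvent: each number there rests on single points at the gas-phase geometries and is set against the gas phase; energies are electronic, at B3LYP-D3(BJ)/def2-SVP, the barrier counted from the minimum at the reactant end of the path; 0.5 kcal/mol or less counts as about the same. The calculation finds for this ring opening a barrier of 26.4 kcal/mol in the gas phase. With the conductor-like model, acetonitrile raises the barrier by 1.5 kcal/mol; toluene raises it by 0.9 kcal/mol. With SMD, acetonitrile raises the barrier by 1.8 kcal/mol; toluene raises it by 1.1 kcal/mol. Which of the two continuum models is used, the conductor-like one or SMD, moves the barrier by no more than 0.5 kcal/mol for either solvent. Charges are IAO charges.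

The labelled atoms are the ring carbons C2, C7, C8 and C9 of the reactant as drawn: at them C7-C2 breaks, C7-C8 rises to a double bond, C9-C2 rises to a double bond, and C8-C9 drops to a single bond. The labelled atoms bear 0.22 e more charge, whatever its sign, at the transition state than at the reactant end of the path. In every 100 steps computed alike whose labelled atoms bear over 0.10 e more charge, signs aside, at the transition state, acetonitrile in the conductor-like model lowers the barrier in 64, raises it in 16 and leaves it about the same in 20: this step belongs to the 16 with the higher barrier; in SMD acetonitrile raises this step's barrier.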